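The bonds to be made and broken stand in the labels of `C=[CH:8]C.[H]/N=[CH:4]/[N:3](C)O>>C=[C:8](C)[N:3](C)O.N=[CH2:4]`: C4-H8 and N3-C8 form, C8-H8 and N3-C4 break. A carbon-hydrogen bond forms, a carbon-nitrogen bond forms, a carbon-hydrogen bond breaks and a carbon-nitrogen bond breaks: this pattern the step shares with the other members of its class, steps that start from two molecules, all from a public data set, all recomputed alike. Membership goes by the changing bonds and by which of them share an atom, not by what else the molecules bear; the largest member has 9 non-hydrogen atoms. Propene, `C=[CH:8]C`, supplies C8, its central alkene carbon, which bears a methyl group, H8 and a double bond to the methylene end. The other reactant, `[H]/N=[CH:4]/[N:3](C)O`, is a formamidine: C4 bears one hydrogen, a double bond to an imine nitrogen carrying one hydrogen, and a single bond to N3. N3 bears a methyl group and a hydroxy group. Neither reactant carries a formal charge. At the saddle point C4, N3, C8 and H8 form a ring of four atoms, and each of these atoms has one bond made and one broken. The new alkene `C=[C:8](C)[N:3](C)O` has N3 on C8 in the position that H8 held in propene. The second product, `[CH2:4]=N`, is methanimine, in which C4 bears two hydrogens, the former H8 among them, and a double bond to nitrogen. Gas phase, electronic energies, barriers from the separated molecules; the geometries come from B3LYP-D3(BJ)/def2-SVP. This step's barrier reads 83.9 kcal/mol at M06-2X/def2-TZVP and 85.8 kcal/mol at ωB97M-V/def2-TZVP, a move by +1.9 kcal/mol. That move has a median of +1.0 kcal/mol in its class (60 steps computed alike) and runs from -0.5 kcal/mol to +1.5 kcal/mol in eight of ten: this step lies over the upper end of that span. A median move of +1.0 kcal/mol is less than the scatter around it: the allowance counts for more than the median; for a next step computed alike expect the barrier at ωB97M-V/def2-TZVP within 1.5 kcal/mol of its barrier at M06-2X/def2-TZVP plus the class's median: eight of ten or more of the counted steps lay inside. Taken as it is, this step's barrier at M06-2X/def2-TZVP misses the one at ωB97M-V/def2-TZVP by 1.9 kcal/mol; with the median added the sum reads 84.9 kcal/mol and misses by 0.9 kcal/mol: within the allowance; the allowance is the greater distance from the median to an end of the span, so a step past the end nearer the median may still lie within it. This step belongs to the 60 steps counted.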